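In `CO[c:8]1[cH:1][cH:7]o[cH:3]1.COC(=O)OC[CH:9]=[O:2]>>COC(=O)OC[C@@H:9]1[C@@H:3]2O[C@@H:7]([CH:1]=[C:8]2OC)[O:2]1`, two bonds have to form: C3-C9 and C7-O2. C3 and C7 are the two carbons bonded to the oxygen of the five-membered ring in `CO[c:8]1[cH:1][cH:7]o[cH:3]1`, while C9 and O2 are the carbon and the oxygen of the aldehyde group in `COC(=O)OC[CH:9]=[O:2]`. C9-O2 drops to a single bond. C3-C8 and C1-C7 drop to single bonds, and C8-C1 rises to a double bond.

The second member changes one group. In `[O:2]=[CH:9]CF` a fluoro group stands where `COC(=O)OC[CH:9]=[O:2]` carries the methoxycarbonyloxy group. That group sits on the methylene carbon bonded to C9. The group stands on no atom that gains a bond; the carbon that bears it is next to one. The other reactant stays as it is.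

What does the exchange do to the barrier? Does it touch the way the two new bonds progress at the transition state, or the energy at the end of the step?

The setting, unless another is named: electronic energy, ωB97M-V/def2-TZVP//B3LYP-D3(BJ)/def2-SVP, the gas phase, with a barrier measured from the separated molecules. The calculation gives a 16.2 kcal/mol barrier in electronic energy above the separated molecules at ωB97M-V/def2-TZVP//B3LYP-D3(BJ)/def2-SVP in the gas phase for the methoxycarbonyloxy member. Next to it stands a 15.2 kcal/mol barrier in electronic energy above the separated molecules at ωB97M-V/def2-TZVP//B3LYP-D3(BJ)/def2-SVP in the gas phase for the fluoro member. Set side by side, the barrier in electronic energy above the separated molecules at ωB97M-V/def2-TZVP//B3LYP-D3(BJ)/def2-SVP in the gas phase of the methoxycarbonyloxy member lies 1.1 kcal/mol above that of the fluoro member.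

Now the transition states. Each holds the reacting atoms in a ring of six atoms, and each is exo. The charges are IAO charges and the bond orders are of Wiberg's kind, in the IAO basis, at B3LYP-D3(BJ)/def2-SVP. The carbon bearing the changed group is bonded to C9. The bond to ask about next is C3-C9, then C7-O2. Which of the two has come further? At the transition state of the methoxycarbonyloxy member, C3-C9 is further along than C7-O2. Turning to the other member, C3-C9 is further along than C7-O2 at the transition state of the fluoro member.

How far have the two forming bonds come on average, what charge sits on C3, C7, C9 and O2, and how evenly do the bonds change? The two members are about the same in the mean share of their change in bond order that the two forming bonds have made, the charge on C3, the charge on C7, the charge on C9, the charge on O2 and the synchronicity, all at the transition state.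

Where on the path does the saddle point stand? The transition state is central in both members.

What of the end of the step, with C3-C9 and C7-O2 closed? The reaction energy in electronic energy between the separate, relaxed molecules of the two sides at ωB97M-V/def2-TZVP//B3LYP-D3(BJ)/def2-SVP in the gas phase for the fluoro member, -7.9 kcal/mol, and that for the methoxycarbonyloxy member, -7.2 kcal/mol, are about the same.

And the two barriers at the level that gave the geometries? The barrier in electronic energy above the separated molecules at B3LYP-D3(BJ)/def2-SVP in the gas phase for the fluoro member, 12.8 kcal/mol, is lower than that for the methoxycarbonyloxy member, 14.5 kcal/mol.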